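Bonds to make and break in `C[SiH:9](C)[CH2:7]/[CH:3]=[CH:8]/C1OCCO1>>C[SiH:9](C)[C@H:8](C1OCCO1)[CH:3]=[CH2:7]`: Si9-C8 forms and Si9-C7 breaks, which carries the silicon from one end of the three-carbon chain to the other. The reactant is a silane with that chain on silicon. Si9 bears two methyl groups and one hydrogen, and its fourth bond goes to C7, a methylene carbon. C7 is joined to C3, and a double bond, drawn trans, runs from C3 to C8. C3 and C8 each carry one hydrogen. C8 also holds a ring, attached through the ring carbon that stands between two oxygens. The ring has five atoms: two oxygens, the carbon between them, and two methylene carbons. In the product C7-C3 rises to a double bond and C3-C8 drops to a single bond, leaving C7 as a terminal methylene with two hydrogens. C8 is now a saturated carbon: it bears Si9, C3, the ring carbon and one hydrogen, and the drawing gives it a defined configuration.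

This reaction's class has a card (a summary in numbers, counted over reactions of one class), which rests on 33 reactions of our own computing; each is, as drawn, a 1,3-silyl shift of an allylsilane; without exception they start from an (E)- or (Z)-3-substituted allylsilane with three hydrogens on silicon, an (E)-3-substituted allyldimethylsilane, or an (E)-crotylsilane with two hydrogens and an aryl or tert-butyl group on silicon. The setting: electronic energy, ωB97M-V/def2-TZVP//B3LYP-D3(BJ)/def2-SVP, the gas phase; a barrier is measured from the minimum at the reactant end of the path. Half of the card's barriers lie under 47.1 kcal/mol, half over it; the middle eight tenths reach from 45.4 kcal/mol to 49.9 kcal/mol. With each member left out in turn, the median of the others misses its barrier by 1.8 kcal/mol on the mean and comes within two kcal/mol for 76% of them. The other members' median gives this reaction 47.0 kcal/mol. Computed, this reaction's barrier comes to 47.4 kcal/mol. Of the card's barriers eight in ten fill a range, and this one lies inside it. By 0.4 kcal/mol the estimate is too low: a miss smaller than the card's mean error, 1.8 kcal/mol. At the saddle point, eight of ten of the card's reactions show Si9-C8 at 2.29 Å to 2.40 Å; estimate 2.36 Å, calculation 2.39 Å; eight of ten of the card's reactions show Si9-C7 at 2.33 Å to 2.49 Å; estimate 2.39 Å, calculation 2.34 Å.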